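Which bonds have to be made and broken in `c1cc([CH:6]=[CH2:7])cs1.C[C:2](=[O:10])[O:1][OH:8]>>c1cc([C@@H:6]2[CH2:7][O:8]2)cs1.C[C:2]([OH:10])=[O:1]`, and what stands on each side?

As drawn, from left to right, this step is an epoxidation of an alkene by a peracid (the Prilezhaev reaction).

The bonds to be made are C7-O8, C6-O8 and H8-O10, and the bonds to be broken are O8-H8 and O8-O1. On the left stand two molecules. The alkene is a thiophene ring, five atoms with one sulfur, carrying a vinyl group made of C6 and C7; the ring carbon bearing C6 is bonded to a ring carbon next to sulfur and has no bond to sulfur itself. C6 holds one hydrogen and the ring, and C7 is a methylene end. The peracid is peracetic acid, in which C2 carries a methyl group, the doubly bonded O10 and O1, and O1 is joined to O8, which holds H8. On the right stand an epoxide and acetic acid. O8 passes from O1 to the alkene carbons, and C6, C7 and O8 close a three-membered ring that bears the thiophene at C6, a carbon drawn with a defined configuration. H8 passes from O8 to O10. C7-C6 drops to a single bond. In the acetic acid, O1-C2 rises to a double bond and C2-O10 drops to a single bond.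

Both levels are run on one set of geometries, from B3LYP-D3(BJ)/def2-SVP; a reaction energy is the difference between the separate, relaxed molecules of the two sides; all energies are electronic energies in the gas phase. This step's reaction energy is -44.8 kcal/mol at B3LYP-D3(BJ)/def2-SVP and -47.6 kcal/mol at ωB97M-V/def2-TZVP, a shift of -2.8 kcal/mol. In this class, with 503 steps counted, shifts run from -2.8 kcal/mol to -1.4 kcal/mol in eight cases of ten, with a median of -2.0 kcal/mol; among those counted, this step lies at the lower end of that span. Given a further step of the class, the reaction energy at ωB97M-V/def2-TZVP is estimated as the one at B3LYP-D3(BJ)/def2-SVP less 2.0 kcal/mol, usually to within 0.8 kcal/mol (how far that span reaches from its median); such a margin covers the move from one level to the other and says nothing of the error left at the second. Worked on this step, -44.8 kcal/mol less 2.0 kcal/mol makes -46.8 kcal/mol, where ωB97M-V/def2-TZVP gives -47.6 kcal/mol, 0.8 kcal/mol away, inside the margin.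

How often such an estimate holds was counted on some computed cases of the class; for further cases it may hold less often.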